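`[O:4]=[C:5]1[C@H:10]2[CH:7]=[CH:8][C@@H:3]1[NH:2]2>>[O:4]=[c:5]1[nH:2][cH:3][cH:8][cH:7][cH:10]1`. The reactant as drawn is a bridged bicyclic ketone: a secondary amine nitrogen and a carbonyl carbon each span the same two bridgehead carbons, which are also linked by a carbon-carbon double bond. The product is a single six-membered ring holding a ring nitrogen next to a carbonyl group. C5-N2 forms, while C5-C3 and N2-C10 break.

The IAO charges on the labelled atoms, at B3LYP-D3(BJ)/def2-SVP, in e, each at the reactant end of the path, at the transition state and at the product end: C5 0.40, 0.37, 0.40; C3 -0.07, -0.21, -0.01; C8 -0.17, -0.12, -0.21; C7 -0.17, -0.28, -0.10; C10 -0.07, -0.04, -0.21; N2 -0.39, -0.18, -0.26; O4 -0.34, -0.40, -0.50. C3 is the bridgehead carbon that parts from the carbonyl carbon, and C7 is the alkene carbon next to the other bridgehead; at the transition state C3 is more negative than at the reactant end of the path, by 0.14 e, and than at the product end, by 0.20 e; at the transition state C7 is more negative than at the reactant end of the path, by 0.11 e, and than at the product end, by 0.18 e. N2 is the bridging nitrogen, which bears one hydrogen and is bonded to both bridgeheads in the reactant, and on the way to the transition state N2 has become more positive by 0.21 e: the largest such shift among the labelled atoms.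

The Wiberg bond orders (IAO basis, at B3LYP-D3(BJ)/def2-SVP) of the bonds that change, again at the reactant end of the path, the transition state and the product end: C5-N2 0.05, 0.80, 1.06; C5-C3 0.85, 0.27, 0.01; N2-C10 0.98, 0.77, 0.02; O4-C5 1.97, 1.80, 1.67; C3-C8 1.02, 1.39, 1.59; C7-C8 1.81, 1.53, 1.24; C10-C7 1.02, 1.17, 1.65. The nitrogen exchanges one bridgehead partner for the carbonyl carbon, and among the bonds that form or break the one furthest along at the transition state is C5-N2, which forms, at 74% of its change in bond order; the one least far along is N2-C10, which breaks, at 22%. In the mode that belongs to the single imaginary frequency of 472i cm-1 at the transition state, N2-C10 has the largest share of the stretching of the three forming and breaking bonds: 61%. Reactant end of the path, transition state, product end: in that order, the sum of the Wiberg orders of the changing bonds that end at one atom: C3 (C5-C3 and C3-C8): 1.87, 1.66, 1.60, the transition state's neither the lowest nor the highest of the three by as much as 0.10; C7 (C7-C8 and C10-C7): 2.83, 2.70, 2.89, the transition state's the lowest of the three; N2 (C5-N2 and N2-C10): 1.03, 1.57, 1.08, the transition state's the highest of the three. Where a labelled atom with two or more changing bonds is more negative at the transition state than at either end of the path, the sum of these bonds' orders is lowest at the transition state, by 0.10 or more against both ends, in 95 of every 100 such atoms in the steps computed for this set as this one was, neither lowest nor highest by that much in 5, and highest in 0; C3 belongs to the 5 in which it is neither; C7 belongs to the 95 with the lowest sum at the transition state. For this migration of the carbonyl carbon to the nitrogen and the opening of the bicycle, the calculation gives a barrier of 42.5 kcal/mol in electronic energy above the minimum at the reactant end of the path at ωB97M-V/def2-TZVP//B3LYP-D3(BJ)/def2-SVP in the gas phase.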